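What barrier and what length of the forming bond should I reckon with in this step: `C(O)(C1[C@H](C(F)(F)F)Oc2c(C=1)cc(c[c:2]2[CH:3]=[CH2:9])Cl)=O.C1C[CH:1]CCC1>>c12O[C@H](C(=Cc2cc(c[c:2]1[CH:3][CH2:9][CH:1]1CCCCC1)Cl)C(=O)O)C(F)(F)F`?

The forecaster thought that the cyclohexyl radical would attack the unsubstituted carbon C9 and leave the unpaired electron on the benzylic carbon C3. As drawn, the step is an addition of a carbon radical at the unsubstituted end of a vinyl arene.

Let us read the drawing before going on with that reasoning. The substrate has a benzene ring with a chlorine atom, and fused to it a six-membered ring holding an oxygen atom, the carboxylic acid and the trifluoromethyl group. The vinyl group stands on C2, with C3 next to the ring and C9 as its methylene end. The cyclohexyl radical has its unpaired electron on C1. In the drawing, C9-C1 forms and C9-C3 becomes a single bond.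

Now back to the forecast. The forecaster expected a strongly exothermic step, since a carbon-carbon sigma bond would replace a pi bond and the ring should delocalise the new radical. An early transition state should come from this, with the forming bond C9-C1 long. The forecaster reasoned that the radical would be nucleophilic and that the chlorine, the acid and the trifluoromethyl group should trim the barrier slightly through polar charge transfer. The ring oxygen should donate somewhat and partly offset this. The forecaster assumed a small enthalpic barrier for the addition itself. It reasoned that giving up the weak attraction between the partners would add to this, and that the stiffening of their soft modes should add a further free energy cost. The forecaster concluded by naming one figure for the barrier and one for C9-C1.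

Now to the calculation. The source of both energies and geometries is OrbMol v2, a neural network potential. Barriers start from the partners' complex, in gas-phase free energy (low modes after Grimme, at 298 K and 1 atm).

Take the height of the step at once. The calculation returns a barrier of 6.8 kcal/mol. The blind guess of 7.5 kcal/mol for the barrier ended up 0.7 kcal/mol too high. Next comes a reaction energy that comes to -27.2 kcal/mol from the first minimum to the last. Just one starting conformer and arrangement of the partners was followed.

For the bonds, set the three pictures side by side. The reactant has C9-C3 of length 1.33 Å at the reactant end and C3-C2 measuring 1.47 Å at the reactant end of the path. The product has C9-C3 of length 1.49 Å in the path's last minimum, C3-C2 measuring 1.40 Å at the product end of the path and C9-C1 measuring 1.54 Å at the end of the path. The transition state shows a C9-C3 separation of 1.35 Å in the transition structure, C3-C2 measuring 1.46 Å in the transition state and C9-C1 measuring 2.38 Å at the transition state. The guess of 2.32 Å for C9-C1 came out 0.06 Å too short. The potential was trained to match ωB97M-V in def2-TZVPD.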